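`[c:6]1([c:7](-[c:9]2[c:8](cc(-c3ccccc3OCC)c[cH:5]2)[F:3])[n:2]c2ccc(F)cc2c1N[C@@H](C(O)=O)C)[C:1]#N`

A: The part that moves is the bond C7-C9, the single link between the aromatic halves of this molecule: `[c:6]1([c:7](-[c:9]2[c:8](cc(-c3ccccc3OCC)c[cH:5]2)[F:3])[n:2]c2ccc(F)cc2c1N[C@@H](C(O)=O)C)[C:1]#N`.

B: What hangs on each side of that link?

A: C7 belongs to a quinoline, with N2 as its ring nitrogen, a fluorine on its far ring, and an amino acid attached through its own nitrogen. C9 belongs to a benzene ring that carries, opposite C9, a phenyl ring with an ethoxy group. No bond forms or breaks, and the start and the end share one drawing. The stereocentre of the amino acid stays untouched, far from the link.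

B: The drawing gives the bonds and leaves the shapes open. Where do your numbers come from?

A: The source of the energies and coordinates is OrbMol v2, which is a neural network potential.

B: And what kind of motion are we following?

A: The motion is a turn about the bond between two aromatic rings, by way of the flat form.

B: Which neighbours guard the link?

A: Around C7-C9, C8 bears a fluorine, C5 bears a hydrogen, C6 bears a cyano group and N2 is bare.

B: Who meets whom on the way through?

A: Going through the plane brings C6 past C5 and N2 past C8.

A: Only this passage was computed, not the one that brings C6 past C8.

B: How far do the rings turn along the way?

A: At the start the angle between the two ring planes is about 55°, at the transition state 3°, at the end about 55°. The torsion C6-C7-C9-C8 is 177° at the saddle point.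

B: What target stands behind those geometries?

A: The potential approximates ωB97M-V in def2-TZVPD.

B: How tight do the two edges get?

A: On the edge where C6 faces C5, the closest contact at the transition state is C1···H5 at 2.15 Å. At the transition state, where N2 meets C8, N2···F3 is down to 2.56 Å.

B: Does the framework give way at all?

A: The angle N2-C7-C9 moves from 118° at the start to 116° at the saddle and to 118° at the end. At the saddle point C7-C9 is 1.49 Å; it is 1.48 Å at the start and 1.49 Å at the end.

B: What does the passage cost?

A: Gas-phase electronic energy is meant, counted from the first minimum, where nothing else is named. The climb demands a 6.9 kcal/mol barrier in electronic energy.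

A: The barrier rests on a single starting conformer.

B: And with heat and molecular motion counted?

A: The passage then takes a barrier of 8.0 kcal/mol in free energy at 298 K, low modes after Grimme.

B: Does one end lie lower than the other?

A: End minus start is 0.7 kcal/mol in electronic energy, too little to call one the lower. In free energy at 298 K, the end minus the start is 0.4 kcal/mol.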